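Start with the groups on the reacting atoms of this reaction: `C[C@:6]1(c2ccccc2F)[CH2:4][C:7](=O)[O:9]1>>C[C:6](c1ccccc1F)=[CH2:4].O=[C:7]=[O:9]`. The step drawn here, read from left to right, is a loss of carbon dioxide from a beta-lactone ([2+2] cycloreversion to an alkene).

What sits at each atom? C6 carries four different groups: a methyl group, a phenyl ring, the ring oxygen O9 and the methylene carbon C4. That makes C6 the one stereocentre of the reactant. You will find the fluorine on the phenyl ring at the carbon right next to the one bonded to C6. C4 is a methylene group and bears two hydrogens. C7 is the carbonyl carbon, with its carbonyl oxygen outside the ring, and O9 is the oxygen of the ester group inside the ring.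

How is the ring joined up? The reactant holds a four-membered ring. Walk round it: C6 is bonded to C4, C4 to C7, C7 to O9, and O9 to C6, each by a single bond.

Which bonds change? Two bonds break, C4-C7 and C6-O9, and these two share no atom. The other two ring bonds stay in place: C4-C6 rises to a double bond, and O9-C7 rises to a double bond.

What do you have at the end? Two molecules stand where one stood. C6 and C4 make up the alkene `[CH2:4]=[C:6](C)c1ccccc1F`, in which C4 is a methylene end and C6 bears the methyl group and the fluorophenyl ring beside the new double bond. C7 and O9 belong to `O=[C:7]=[O:9]`, in which C7 bears two doubly bonded oxygens, O9 and the former carbonyl oxygen.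

The geometries come from B3LYP-D3(BJ)/def2-SVP; the barriers, electronic energies in the gas phase, count from the reactant at its lowest located minimum. This step's barrier is 33.1 kcal/mol at B3LYP-D3(BJ)/def2-SVP and 29.7 kcal/mol at B3LYP-D3(BJ)/def2-TZVP: it moves by -3.4 kcal/mol. The 167 steps of its class computed alike show -3.1 kcal/mol in the median for that change, eight of ten between -3.9 kcal/mol and -2.3 kcal/mol: this step lies inside that span. What to allow for on a next step of this class computed alike: 0.8 kcal/mol around the barrier at B3LYP-D3(BJ)/def2-SVP with the class's median added, as in eight of ten or more of these steps. For this step too the sum came within the allowance: 30.0 kcal/mol, 0.3 kcal/mol from its barrier at B3LYP-D3(BJ)/def2-TZVP; without the median added the miss is 3.4 kcal/mol; this step is itself among the 167 steps counted. This step's barrier is better taken from ωB97M-V/def2-TZVP, which on the same geometries gives 39.9 kcal/mol.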